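What is the barrier of this step, and is it one number or several?

Let us read the structures first: `C1(C)([C@]2(C)CC[C@H]1C[C@H]2OC(=O)C[N:1](CC)CC)C.[CH3:2][Cl:9]>>[C@@H]1([C@@]2(C)CC[C@@H](C1)C2(C)C)OC(C[N+:1](CC)([CH3:2])CC)=O.[Cl-:9]`. N1 carries two ethyl groups and a methylene group, and that methylene group is joined to the carbonyl carbon of an ester. The ester oxygen sits on a bicyclic carbon skeleton with three methyl groups. C2 is a methyl carbon bonded to Cl9. In the product N1 bears four carbon groups and a formal positive charge, and Cl9 stands alone as chloride. Between these two pictures, N1-C2 forms and C2-Cl9 breaks. The step is a substitution of halide by a tertiary amine.

So your question divides in two. Which kind of energy do we quote, and from where do we count it?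

We need a convention before any number. Take this one: the measure is gas-phase electronic energy, from the separated molecules, where nothing else is named. The neural network potential OrbMol v2 gave structures and energies. On that footing this step has a 24.7 kcal/mol barrier, in electronic energy, above the separated molecules. The path was followed from one starting conformer.

Now turn to another kind of energy. The treatment of low modes after Grimme gives each vibration an entropy between that of a harmonic oscillator and that of a free rotor, closer to the rotor the softer the vibration, while zero-point energy and enthalpy stay harmonic. With that treatment in place, the barrier measured from the separate molecules grows by 14.2 kcal/mol when free energy (298 K, 1 atm, low modes treated after Grimme) is used instead of electronic energy. The step then carries a 38.9 kcal/mol barrier, in free energy, above the separated molecules.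

What about the other question? Two partners offer two places to begin the count: apart, or joined as one unit on the reactant side. From the second place, the same saddle point has a 29.5 kcal/mol barrier, in electronic energy, above the complex of the two partners. From the two partners' complex the electronic barrier is 4.8 kcal/mol higher than from the separated molecules. The free-energy counterpart for that saddle point is a 32.5 kcal/mol barrier, in free energy, above the complex of the two partners. The potential mimics ωB97M-V/def2-TZVPD.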